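`COC(OC)[N+:8](=[CH2:1])[CH-:4]/[CH:5]=[CH:3]\[CH3:2]`

Question: how high is the barrier of the step below at three levels of theory, and how far do the values differ from level to level?

One bond has to form, H2-C1, and one has to break, H2-C2, in the reaction `COC(OC)[N+:8](=[CH2:1])[CH-:4]/[CH:5]=[CH:3]\[CH3:2]>>COC(OC)[N:8]([CH3:1])/[CH:4]=[CH:5]\[CH:3]=[CH2:2]`. As drawn, from left to right, this step is a [1,6] shift of hydrogen from a methyl group, cis to the dipole on the far carbon of the vinyl group, to the methylene end of a vinyl azomethine ylide, giving an N-methyl-1-aminodiene.

The drawn structures show what else has to change. In the reactant, C2 is a methyl group on C3, and C1 is a methylene end joined to N8 by a double bond. N8 carries a formal positive charge and C4 a formal negative charge, and the drawn product carries neither. The chain between the two carbons that exchange the hydrogen runs through C3, C5, C4 and N8. C2-C3 rises to a double bond and C5-C4 rises to a double bond. C3-C5 drops to a single bond, and N8-C1 drops to a single bond, which leaves C1 as a methyl group on N8.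

The saddle point and the minima on both sides come from one optimisation at B3LYP-D3(BJ)/def2-SVP in the gas phase. B3LYP/6-31G(d) and M06-2X/6-31G(d) enter as single points on those structures. What barrier does the level of the optimisation give, what do the two single points give, and how far does each stand from the first value?

Unless something else is named, an energy here is an electronic energy at B3LYP-D3(BJ)/def2-SVP in the gas phase and a barrier is counted from the reactant at its lowest located minimum. For this step the calculation finds a barrier that comes to 5.3 kcal/mol above the reactant at its lowest located minimum, in electronic energy at B3LYP-D3(BJ)/def2-SVP in the gas phase. A single point on the same structures gives the step a barrier that comes to 8.2 kcal/mol above the reactant at its lowest located minimum, in electronic energy at B3LYP/6-31G(d)//B3LYP-D3(BJ)/def2-SVP in the gas phase. The other single point gives it a barrier that comes to 5.4 kcal/mol above the reactant at its lowest located minimum, in electronic energy at M06-2X/6-31G(d)//B3LYP-D3(BJ)/def2-SVP in the gas phase.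

Now the two end points of the step. Reactant and product are separated by a -27.6 kcal/mol reaction energy between the reactant and the product, each at its lowest located minimum, in electronic energy at B3LYP-D3(BJ)/def2-SVP in the gas phase. The corresponding single points yield a -28.4 kcal/mol reaction energy between the reactant and the product, each at its lowest located minimum, in electronic energy at B3LYP/6-31G(d)//B3LYP-D3(BJ)/def2-SVP in the gas phase. The remaining entry for the step is a -31.4 kcal/mol reaction energy between the reactant and the product, each at its lowest located minimum, in electronic energy at M06-2X/6-31G(d)//B3LYP-D3(BJ)/def2-SVP in the gas phase.

How far does each single-point barrier stand from the barrier at the level of the optimisation? From B3LYP-D3(BJ)/def2-SVP to B3LYP/6-31G(d)//B3LYP-D3(BJ)/def2-SVP the barrier, counted from the reactant at its lowest located minimum, rises by 2.9 kcal/mol; both barriers are in electronic energy in the gas phase. For the second single point, from B3LYP-D3(BJ)/def2-SVP to M06-2X/6-31G(d)//B3LYP-D3(BJ)/def2-SVP the barrier, counted from the reactant at its lowest located minimum, moves by 0.1 kcal/mol: the two values count as about the same; both barriers are in electronic energy in the gas phase.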